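How far along its path does the saddle point of the step `COC(=O)[CH:2]=[N+:3]=[N-:1].C[C:5](C1CC1)=[S:7]>>COC(=O)[C@@H:2]1[N:3]=[N:1][C@@:5](C)(C2CC2)[S:7]1` lie, and where does that place it among the steps of its class?

The ring of atoms in which the bonds change is, at the saddle point, a ring of five: C2, N3, N1, C5 and S7, closed by the two bonds in the making, C2-S7 and N1-C5. As drawn, from left to right, this step is a 1,3-dipolar cycloaddition of a diazo compound to a thiocarbonyl group.

The diazo partner is `COC(=O)[CH:2]=[N+:3]=[N-:1]`, methyl diazoacetate. Its reacting chain of three atoms runs from C2 through N3 to N1. As drawn, a double bond joins C2 to N3, another double bond joins N3 to N1, N3 bears a formal positive charge and N1 a formal negative charge. C2 carries one hydrogen and the methyl ester group, whose carbonyl carbon is bonded directly to C2. N3 and N1 carry no substituent.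

The thiocarbonyl partner is `C[C:5](=[S:7])C1CC1`, a thioketone. Its two reacting atoms are C5 and S7, joined by a double bond. C5 carries a methyl group and a cyclopropyl group, the latter attached through one carbon of its three-membered ring. S7 is a terminal atom and carries no substituent.

Comparing the two sides of the arrow gives the account of the bonds. Two bonds form, each between the partners. C2-S7 forms, joining the carbon end of the diazo chain to the sulfur. N1-C5 forms, joining the terminal nitrogen to the thiocarbonyl carbon. No bond breaks. C2-N3 drops to a single bond. S7-C5 drops to a single bond. N3-N1 is drawn as a double bond on both sides of the arrow.

The product is `COC(=O)[C@@H:2]1[N:3]=[N:1][C@@:5](C)(C2CC2)[S:7]1`, and every atom of both partners stays in it. C2 is now bonded to its hydrogen, the ester group, N3 and S7. C5 is now bonded to its methyl group, its cyclopropyl group, N1 and S7. S7 thus bridges the two carbons on one side, and the N3-N1 unit links them on the other. The product carries no formal charge, and both C2 and C5 are drawn as stereocentres.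

Counted from the complex of the two partners, the energies are electronic, at B3LYP-D3(BJ)/def2-SVP in the gas phase; how far a bond has come is measured by the share made of its change in Wiberg bond order from end to end of the path. 17.3 kcal/mol is the barrier, -9.8 kcal/mol the reaction energy. At the saddle point C2-S7 measures 2.42 Å (bond order 0.36) and N1-C5 measures 2.13 Å (bond order 0.37). On the mean the two forming bonds have come 37% of their way at the saddle point; the 49 steps of its class computed alike show a median of 31%, eight of ten between 27% and 37%: this step lies at the upper edge of that span, within a point of its end. Halved at the median of their reaction energies, -23.1 kcal/mol, these steps show a median of 28% at the saddle points of the more downhill half and of 36% in the other half: in this class the bonds have come less far at the saddle points of the more downhill steps; this step is of the less downhill half. Three classes computed alike, in the order of their median reaction energies, each with that median and with the median of how far the bonds have come at its saddle points: 33 steps of the kind a transfer of two hydrogens from a dihydroarene to an alkene, drawn as one step: -39.0 kcal/mol, 40%; this step's own class, 49 steps: -23.1 kcal/mol, 31%; 182 steps of the kind a loss of carbon monoxide from a pyrrole-2,3-dione to an imidoylketene: +37.8 kcal/mol, 74%. Within 6 points of the median of this step's class: there lie eight of ten or more of its steps, and so much a next step of the class has to allow for; less far the more downhill that next step is. On the same geometries the more reliable ωB97M-V/def2-TZVP gives this step a reaction energy of -18.0 kcal/mol. At ωB97M-V/def2-TZVP the median reaction energy for this step's class would be about -31 kcal/mol in place of -23.1 kcal/mol. At ωB97M-V/def2-TZVP the median reaction energy for the loss of carbon monoxide from a pyrrole-2,3-dione to an imidoylketene would be about +29 kcal/mol in place of +37.8 kcal/mol.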